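Which groups sit on the atoms that react in `C[Si](C)(C)[C:1]1=[CH:8][CH2:7][C:3]1=O>>C[Si](C)(C)[C:1]([CH:8]=[CH2:7])=[C:3]=O`? C1 bears the trimethylsilyl group through a carbon-silicon bond, and C3 is a carbonyl carbon with its oxygen doubly bonded. C8 carries one hydrogen and C7 carries two, a methylene group. Of the four carbons, C1 alone bears a substituent other than hydrogen or the carbonyl oxygen.

As drawn, from left to right, this step is an electrocyclic ring opening of a cyclobutenone to a vinylketene.

How are these atoms joined in the reactant? The ring has four atoms, all carbon, and runs C1, C8, C7, C3 and back to C1. The one ring double bond is C1-C8. The silyl-bearing carbon therefore stands directly beside the carbonyl carbon, while the methylene carbon C7 links C8 to the carbonyl carbon from the other side.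

Which bonds change? One bond breaks: C3-C7, the ring single bond between the carbonyl carbon and the methylene carbon. Three others change their order. C1-C8 drops to a single bond, C3-C1 rises to a double bond, and C8-C7 rises to a double bond. No new sigma bond appears anywhere in the drawing. The carbon-oxygen double bond and the carbon-silicon bond are drawn alike on both sides.

What is new in the product, `[CH2:7]=[CH:8][C:1](=[C:3]=O)[Si](C)(C)C`? The ring is gone and the chain is open. C3 now bears two double bonds, one to C1 and one to oxygen, which makes a ketene unit, and C7 is the methylene end of a vinyl group on C1.

Gas phase, electronic energies, barriers from the reactant at its lowest located minimum; the geometries come from B3LYP-D3(BJ)/def2-SVP. 24.2 kcal/mol at B3LYP-D3(BJ)/def2-SVP, 22.6 kcal/mol at B3LYP-D3(BJ)/def2-TZVP: this step's barrier moves by -1.6 kcal/mol between the two. The class's own record, 578 steps computed alike: a median move of -1.3 kcal/mol, eight of ten from -2.1 kcal/mol to -0.7 kcal/mol: this step lies inside that span. In eight of ten or more of these steps the class's median, added to the barrier at B3LYP-D3(BJ)/def2-SVP, gave the barrier at B3LYP-D3(BJ)/def2-TZVP to within 0.8 kcal/mol: on a next step of the class computed alike allow for that much. Held against this step: the sum, 22.9 kcal/mol, lies 0.3 kcal/mol from the barrier at B3LYP-D3(BJ)/def2-TZVP, 22.6 kcal/mol: inside the allowance.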